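The methoxymethyl member is drawn as `c1ccc([C:8]#[N+:7][S-:6])cc1.COC[C:9]#[CH:4]>>COC[c:9]1[c:8](-c2ccccc2)[n:7][s:6][cH:4]1`, and the cyclopropyl member as `c1ccc([C:8]#[N+:7][S-:6])cc1.C1CC1[C:9]#[CH:4]>>c1ccc(-[c:8]2[n:7][s:6][cH:4][c:9]2C2CC2)cc1`.

Each of the two reactions drawn here, read from left to right, is a 1,3-dipolar cycloaddition of a nitrile sulfide to an alkyne.

The nitrile sulfide is the same molecule in both members: a phenyl ring sits on C8, a triple bond joins C8 to N7, and the chain ends at S6, with a positive formal charge on N7 and a negative one on S6. Its partner in both is a terminal alkyne, with a hydrogen on C4 and a triple bond between C4 and C9. Two bonds form in each reaction: C8-C9 and S6-C4. The drawing has no bond that breaks, and the triple bonds C8-N7 and C9-C4 each end up as bonds of the new ring. The one group that is changed stands on C9, directly on a reacting atom. In the methoxymethyl member, C9 carries a methylene carbon bonded to an ether oxygen, which in turn bears a methyl group. In the cyclopropyl member, C9 carries the cyclopropyl group, joined through one of its ring carbons. Each product is an isothiazole, a five-membered ring with sulfur and nitrogen side by side. Its ring atoms are S6, N7, C8, C9 and C4, with the phenyl ring on C8, the hydrogen on C4 and the member's own group on C9.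

One set of geometries, from B3LYP-D3(BJ)/def2-SVP, serves both levels; the numbers compared are electronic energies in the gas phase; either member's barrier starts from the separated molecules; at 1.0 kcal/mol or less a gap counts as too close to call.

At B3LYP-D3(BJ)/def2-SVP, the methoxymethyl member has a barrier of 7.1 kcal/mol and the cyclopropyl member one of 8.8 kcal/mol: the methoxymethyl member has the lower barrier, by 1.7 kcal/mol.

The methoxymethyl member comes to a barrier of 9.5 kcal/mol at B3LYP-D3(BJ)/def2-TZVP, the cyclopropyl member to one of 11.2 kcal/mol: the two lie 1.7 kcal/mol apart, and the methoxymethyl member has the lower barrier.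

Between B3LYP-D3(BJ)/def2-SVP and B3LYP-D3(BJ)/def2-TZVP the two barriers move by +2.4 kcal/mol (the methoxymethyl member) and +2.4 kcal/mol (the cyclopropyl member): taken as the cyclopropyl member's barrier less the methoxymethyl member's, the gap is +1.7 kcal/mol before the change and after, the same to the tenth.

For the 383 pairs counted in this class, which 291 reactions make up, a barrier's move has a median size of 2.2 kcal/mol, a gap's move one of 0.2 kcal/mol, and eight of ten gaps move by no more than 0.6 kcal/mol; 134 of the pairs have a gap that is called at B3LYP-D3(BJ)/def2-SVP: at B3LYP-D3(BJ)/def2-TZVP the order is kept in 106 of these, turned round in 1 and too close to call in 27; this pair is one of those counted.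

Should a further pair of this class come up, carry the gap over from B3LYP-D3(BJ)/def2-SVP to B3LYP-D3(BJ)/def2-TZVP unchanged and allow 0.6 kcal/mol, which covers eight cases of ten; the barriers themselves move at least twice as far: 2.2 kcal/mol in the median against 0.2 kcal/mol; these numbers are on the change of level alone, not on how true either level is.

This pair's gap moves by 0.0 kcal/mol, within the allowance of 0.6 kcal/mol; and the order stands: the lower barrier is the methoxymethyl member's at B3LYP-D3(BJ)/def2-SVP and at B3LYP-D3(BJ)/def2-TZVP.

How often such an estimate holds was counted on some computed cases of the class; for further cases it may hold less often.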